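Which groups sit on the reacting atoms? In `Cl[c:2]1[cH:4][cH:1][cH:8]o1` the five-membered ring holds one oxygen, and the two carbons bonded to it are the ends of the diene. C2 carries the chlorine and C8 carries a hydrogen. C4 stands beside C2 and C1 beside C8. In `[CH2:5]=[C:3](Br)C(=O)OC` the double bond joins C3, which carries the bromine and the ester group, to the methylene end C5.

Which bonds can form? Two ways of joining are open. On the ortho paths C2-C3 and C8-C5 form, and on the meta paths C2-C5 and C8-C3 form. In every case C4-C1 rises to a double bond, while C2-C4, C1-C8 and C3-C5 drop to single bonds. Each way comes as an endo and as an exo path, four paths in all. Exo meta gives `COC(=O)[C@@:3]1(Br)[CH2:5][C@:2]2(Cl)[CH:4]=[CH:1][C@H:8]1O2`, endo ortho `COC(=O)[C@@:3]1(Br)[CH2:5][C@H:8]2[CH:1]=[CH:4][C@:2]1(Cl)O2`, endo meta `COC(=O)[C@@:3]1(Br)[CH2:5][C@@:2]2(Cl)[CH:4]=[CH:1][C@@H:8]1O2` and exo ortho `COC(=O)[C@:3]1(Br)[CH2:5][C@H:8]2[CH:1]=[CH:4][C@:2]1(Cl)O2`. In each product the oxygen bridges C2 and C8. All four transition states have a ring of six reacting atoms, and in each the ester carbonyl is s-cis to the reacting double bond C3-C5.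

What should the order of the four paths be? The forecaster reasoned that the chlorine on C2 would donate weakly into the ring and leave the largest nucleophilic coefficient at C8. It reasoned that the ester group and the bromine would pull density from C3 and make C5 the most electrophilic site. The forecaster thought that the ortho paths would pair these matched ends in C8-C5 and that the meta paths would have to lead with a mismatched C8-C3. The forecaster expected that both ortho paths would lie below both meta paths. The forecaster thought that the endo approach would give a stabilising overlap of the ester carbonyl with the diene. It expected that this overlap would place endo ortho below exo ortho. It expected that the mismatched meta pattern would lose much of that stabilisation and that exo meta would come below endo meta. The forecaster expected that the barriers would rise from the endo ortho path through the exo ortho path and the exo meta path to the endo meta path.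

The level is ωB97M-V/def2-TZVP//B3LYP-D3(BJ)/def2-SVP in the gas phase and the energies are given in electronic energy, unless something else is named; a barrier is counted from the separated molecules. The blind forecast that the barriers would rise in the order the endo ortho path, the exo ortho path, the exo meta path and the endo meta path stays open: the calculation does not settle it: in rising order of the barrier in electronic energy above the separated molecules at ωB97M-V/def2-TZVP//B3LYP-D3(BJ)/def2-SVP in the gas phase: the endo meta path, 17.6 kcal/mol, and the endo ortho path, 17.7 kcal/mol, and the exo ortho path, 17.8 kcal/mol, and the exo meta path, 18.4 kcal/mol, about the same.

What stands between the paths? Take the endo meta and endo ortho paths. The barrier in electronic energy above the separated molecules at ωB97M-V/def2-TZVP//B3LYP-D3(BJ)/def2-SVP in the gas phase of the endo ortho path and that of the endo meta path lie 0.1 kcal/mol apart, which counts as about the same. The endo meta path and the endo ortho path lie too close to name a winner. Beside the endo meta path stand the other two. The barrier in electronic energy above the separated molecules at ωB97M-V/def2-TZVP//B3LYP-D3(BJ)/def2-SVP in the gas phase of the endo meta path and that of the exo ortho path lie 0.2 kcal/mol apart, which counts as about the same. The barrier in electronic energy above the separated molecules at ωB97M-V/def2-TZVP//B3LYP-D3(BJ)/def2-SVP in the gas phase of the exo meta path and that of the endo meta path lie 0.8 kcal/mol apart, which counts as about the same. Across the series the calculation has a range of 0.8 kcal/mol between the lowest and the highest value of the barrier in electronic energy above the separated molecules at ωB97M-V/def2-TZVP//B3LYP-D3(BJ)/def2-SVP in the gas phase in the series.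

What do the transition states look like? By bond order is meant the Wiberg bond order in the IAO basis, at B3LYP-D3(BJ)/def2-SVP. The transition state is central in all four paths.

How do the new bonds stand on the exo meta path? The optimised structure has C2-C5 at 1.92 Å and C8-C3 at 2.44 Å at the transition state of the exo meta path. There C2-C5 has made 56% of its change in bond order, and C8-C3 has made 28% of its change in bond order. At the transition state of the exo meta path, C2-C5 is further along than C8-C3.

And on the endo ortho path, with its other pair of new bonds? Its saddle point has C2-C3 at 2.64 Å and C8-C5 at 1.85 Å at the transition state of the endo ortho path. Here C2-C3 has made 20% of its change in bond order, and C8-C5 has made 61% of its change in bond order. At the transition state of the endo ortho path, C8-C5 is further along than C2-C3.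

What of the endo meta path? C2-C5 at the transition state of the endo meta path, 1.93 Å, is shorter than C8-C3, 2.41 Å. In bond order, C2-C5 has made 55% of its change in bond order at the transition state of the endo meta path, and C8-C3 has made 29% of its change in bond order. C2-C5 is further along than C8-C3 at the transition state of the endo meta path. The forecaster's guess that the meta paths would lead with C8-C3 does not hold for either of them.

And the exo ortho path? C8-C5 at the transition state of the exo ortho path, 1.87 Å, is shorter than C2-C3, 2.57 Å. In bond order, C2-C3 has made 23% of its change in bond order at the transition state of the exo ortho path, and C8-C5 has made 61% of its change in bond order. At the transition state of the exo ortho path, C8-C5 is further along than C2-C3.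

Where do the four paths end up? In rising order of the reaction energy in electronic energy between the separate, relaxed molecules of the two sides at ωB97M-V/def2-TZVP//B3LYP-D3(BJ)/def2-SVP in the gas phase: the endo meta path, -18.6 kcal/mol, and the exo meta path, -18.4 kcal/mol, about the same; the endo ortho path, -15.9 kcal/mol; the exo ortho path, -14.8 kcal/mol.

How do the barriers look at the level of the geometries? The calculation has a barrier of 14.0 kcal/mol in electronic energy above the separated molecules at B3LYP-D3(BJ)/def2-SVP in the gas phase on the exo meta path. Beside it stands a barrier of 11.7 kcal/mol in electronic energy above the separated molecules at B3LYP-D3(BJ)/def2-SVP in the gas phase on the endo ortho path. Then comes a barrier of 13.4 kcal/mol in electronic energy above the separated molecules at B3LYP-D3(BJ)/def2-SVP in the gas phase on the endo meta path. Finally there is a barrier of 12.1 kcal/mol in electronic energy above the separated molecules at B3LYP-D3(BJ)/def2-SVP in the gas phase on the exo ortho path.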